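Student: What happens, bond by bond, in `C/[N+:4]([O-:1])=[CH:8]/c1ccccc1F.COC[C:5]#[CH:7]>>COC[C:5]1=[CH:7][C@H:8](c2ccccc2F)[N:4](C)[O:1]1`, and how high is the barrier?

Tutor: Let us start with the bonds. Two new bonds have to be made, C8-C7 and O1-C5, and neither exists on the left of the arrow. C8 is the carbon of the nitrone that carries one hydrogen and the fluorine-bearing benzene ring. O1 is the oxygen on N4, drawn with a negative charge, while N4 carries the positive charge and a methyl group. On the other partner, C7 is the terminal alkyne carbon with its hydrogen, and C5 is the inner alkyne carbon, which carries the methoxymethyl group.

Three more bonds deserve a look. C8-N4 is double on the left and drops to a single bond in the product. C7-C5 is drawn triple on the left and double on the right. N4-O1 is drawn single on both sides, and on the right both of its atoms are drawn without a formal charge. Walk round the ring on the right and you pass O1, N4, C8, C7 and C5, five atoms in all. Inside that ring C5 is bonded to O1 and C7, while C8 stands between C7 and N4 and is drawn as a defined stereocentre.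

The step drawn here, read from left to right, is a 1,3-dipolar cycloaddition of a nitrone to an alkyne.

The drawing leaves the energies open, and the place of the transition state too. For the energies, what follows is electronic energy at B3LYP-D3(BJ)/def2-SVP in the gas phase, with each barrier counted from the complex of the two partners, wherever nothing else is named. For the bonds, by bond order is meant the Wiberg bond order in the IAO basis. The path has a single stage.

Where does the transition state lie? The transition state lies at 41% of the stretch of the path in which the bonds change. Keep your eye on C8-C7 and O1-C5 at that place. The point at 41% of the stretch of the path in which the bonds change has an electronic energy at B3LYP-D3(BJ)/def2-SVP in the gas phase of 16.7 kcal/mol above the complex of the two partners, with 2.16 Å for C8-C7 (bond order 0.36), 2.10 Å for O1-C5 (0.32).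

How high is the barrier? The climb comes out as a barrier that comes to 16.7 kcal/mol above the complex of the two partners, in electronic energy at B3LYP-D3(BJ)/def2-SVP in the gas phase. Beside it stands a barrier that comes to 18.8 kcal/mol above the complex of the two partners, in electronic energy at ωB97M-V/def2-TZVP//B3LYP-D3(BJ)/def2-SVP in the gas phase.

How far along are the two forming bonds at that saddle point? At the transition state the two forming bonds stand, on average, at 33% of their change in bond order; under 40% counts as early and over 60% as late, so it is early; the per cent of the stretch measures something else, the place on the way.

Now return to C8-C7 and O1-C5 on the other side of the transition state. The point at 75% of the stretch of the path in which the bonds change has an electronic energy at B3LYP-D3(BJ)/def2-SVP in the gas phase of 3.0 kcal/mol below the complex of the two partners, with 1.74 Å for C8-C7 (bond order 0.82), 1.76 Å for O1-C5 (0.73). The path goes on beyond the point at 75% of that stretch: the energy there is still 35.5 kcal/mol above the minimum at the product end of the path. The step has a -38.5 kcal/mol reaction energy between the minima at the two ends of the path, in electronic energy at B3LYP-D3(BJ)/def2-SVP in the gas phase.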